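The case is this amide: `CC(C)(C)c1ccc[c:5](C)[c:3]1[NH:2][C:8]([CH2:4][n:1]1c2ccccc2nc1-c1c(Cl)ccc(c1)Cl)=[O:6]`. Start at the dichlorophenyl ring, which sits on the carbon between the nitrogens of a benzimidazole. From N1 of that benzimidazole the chain runs through the methylene C4 to the carbonyl carbon C8, which bears O6, and C8 bonds to N2. N2 bears H2 and the ring carbon C3, whose benzene ring holds a methyl group on C5 and a tert-butyl group on the other neighbour of C3. The walk stops at C8-N2. The motion is a rotation about the carbon-nitrogen bond of an N-aryl amide. Its two ends are read at N2 and C8: H2 and C3 on the one, O6 and C4 on the other. The source of both energies and geometries is a neural network potential named OrbMol v2.

A blind forecast came first. Given the kind of step, the drawing and a short note on the start, and no number, the forecaster took C8-N2 for a peptide-type link whose rotation would break the donation of the nitrogen lone pair into the carbonyl. With tert-butyl and methyl groups on both sides of C3, the forecaster reasoned, the aryl ring had to sit nearly perpendicular to the amide plane and hardly competed for that lone pair, and the barrier ought to exceed that of a flat anilide. Some crowding in the start and the bare gas-phase setting seemed to offset this a little, while the electron-withdrawing heteroaryl methylene at C4 sharpened the carbonyl's demand for the lone pair. The forecaster pictured a saddle with a pyramidal nitrogen and a stretched C8-N2 bond. For the end, with H2 beside O6 and the aryl group facing C4 and its benzimidazole, the forecaster counted a steric cost and a lost dipole arrangement. Attraction between stacked aromatic rings seemed able to recover only part of that cost, and the forecaster placed the end above the start.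

The energies come first. Gas-phase electronic energy is meant, counted from the starting minimum, except where stated. The calculation found a climb of 20.3 kcal/mol in electronic energy to the saddle point. The path was followed from a single starting conformer. The guess for the barrier in electronic energy, 18.0 kcal/mol, turned out 2.3 kcal/mol too low. The thermal treatment gives 20.8 kcal/mol as the free energy of activation at 298 K and one atmosphere (low modes treated after Grimme), and the same path holds a return barrier of 21.8 kcal/mol in electronic energy. Counted from the start, the final form is 1.5 kcal/mol lower in electronic energy, and the free energy of the step at 298 K comes to -1.7 kcal/mol. For end minus start in electronic energy the forecast stood at 3.0 kcal/mol, 4.5 kcal/mol too high.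

The geometry follows the exchange at N2. In the first minimum C3 stands on the side of O6, and in the second minimum H2 does. The dihedral angle O6-C8-N2-H2 is about 175° in the first minimum, 31° in the transition structure and about -5° in the second minimum. C8-N2 passes from 1.36 Å through 1.43 Å at the transition state to 1.36 Å. On the axis at the transition state the forecaster offered 1.44 Å, which is 0.01 Å too long. C8-O6 measures 1.20 Å at the transition state, against 1.21 Å in the first minimum and 1.21 Å in the second minimum. The angle sum at N2 moves from 360° through about 340° at the saddle point to 358°. Only one of the two ways over the top was calculated. Attention passes from the axis to the groups on either side of it. A turn about C3-N2 comes with the motion. At the transition state the twist about C3-N2 (zero when flat) comes to about 45°; it is about 70° in the first minimum and about 75° in the second minimum. C8-C4 turns as well on the way. The torsion N2-C8-C4-N1 passes from about 140° in the first minimum to 137° in the transition structure and to about 180° in the second minimum. OrbMol v2 was fitted to ωB97M-V in def2-TZVPD.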